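`O[C@H]1[C@@H]2[N:5]3[C@H:3]1[CH2:1][C@H:8]23`

The ring of atoms in which the bonds change has four members at the saddle point: C1, C3, N5 and C8. The step as drawn is `O[C@H]1[C@@H]2[N:5]3[C@H:3]1[CH2:1][C@H:8]23>>O[C@H]1[C@@H]([CH:8]=[CH2:1])[N:5]=[CH:3]1`. A class here gathers steps in which the same bonds change; in this step a carbon-carbon bond breaks, a carbon-nitrogen bond breaks, a carbon-carbon single bond becomes a double bond and a carbon-nitrogen single bond becomes a double bond; its fellow members are steps that start from one molecule, from two public data sets, recomputed here. The class takes in which changing bonds share an atom and leaves out all else in a structure; in size the members go up to 9 non-hydrogen atoms.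

The reactant `O[C@H]1[C@H]2[C@H:8]3[CH2:1][C@@H:3]1[N:5]23` is a cage of six ring atoms, five carbons and one nitrogen, with one hydroxyl group outside the cage. N5 carries no hydrogen and is bonded to three ring atoms: C3, C8 and an unlabelled methine carbon. That methine carbon is also bonded to C8, which closes a three-membered ring with N5. C1 is a methylene carbon that links C3 and C8. C3 and C8 each bear one hydrogen. The hydroxyl group stands on the remaining carbon, which joins C3 to the methine carbon. Among the labelled atoms, C1-C3 breaks and C8-N5 breaks, and C8-C1 rises to a double bond and C3-N5 rises to a double bond. The product `[CH2:1]=[CH:8][C@H]1[N:5]=[CH:3][C@H]1O` has a vinyl group on the methine carbon, made of C8 with one hydrogen and C1 with two, and a four-membered ring in which C3, with one hydrogen, is double-bonded to N5, now bonded to two ring atoms.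

Both barriers count from the minimum at the reactant end of the path, at B3LYP-D3(BJ)/def2-SVP in the gas phase, with geometries and harmonic frequencies of that level; in this class one molecule passes through the saddle point. The energy that vibrations keep at absolute zero, the zero-point energy, differs between starting point and saddle point: that difference is added to the electronic barrier. This step's barrier is 51.1 kcal/mol in electronic energy and 48.6 kcal/mol with zero-point energy: a correction of -2.5 kcal/mol. Among 77 steps of this class the correction runs from -3.9 kcal/mol to -1.9 kcal/mol in four cases of five, with -3.1 kcal/mol as its median; the step told here lies inside that range. For a further step of the class: its electronic barrier less 3.1 kcal/mol, margin 1.2 kcal/mol: enough in at least four of five counted steps. Tried on this step: 51.1 kcal/mol with 3.1 kcal/mol taken off comes to 48.0 kcal/mol; the calculation gives 48.6 kcal/mol: 0.6 kcal/mol off, inside the margin.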